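How much does the group beside the alkyne change the barrier when this azide adds across it?

Let us start with the drawing, taking one molecule at a time. The azide is the same in all five members. In `COC(=O)[N:9]=[N+:3]=[N-:4]` the ester group sits directly on N9, N3 is the middle nitrogen, and N4 is the other end of the chain and carries no group. The alkyne of the fluoro member is `FC[C:5]#[CH:7]`. There C7 is the end carbon and carries a hydrogen, C5 carries a methylene, and that methylene carries the fluorine. Put the two molecules side by side and you have `COC(=O)[N:9]=[N+:3]=[N-:4].FC[C:5]#[CH:7]>>COC(=O)[n:9]1[n:3][n:4][c:5](CF)[cH:7]1`. Two bonds form, N9-C7 and N4-C5, in the same step. The product, `COC(=O)[n:9]1[cH:7][c:5](CF)[n:4][n:3]1`, holds a five-membered ring of three nitrogens and two carbons, with the ester group on one of those nitrogens. Keep in mind that the ring atoms C5 and C7 began as the two ends of a triple bond.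

Now for the part that varies, which is the group on that methylene. Three members carry fluorine. The fluoro member has the fluorine directly on the methylene. In the difluoromethyl member, `[CH:7]#[C:5]CC(F)F`, the methylene bears a carbon with two fluorines and one hydrogen. In the trifluoromethoxy member, `[CH:7]#[C:5]COC(F)(F)F`, an oxygen stands on the methylene, and behind that oxygen is a carbon with three fluorines. The other two members carry a five-membered ring on the methylene. The 3-furyl member, `[CH:7]#[C:5]Cc1ccoc1`, has a ring of one oxygen and four carbons. The oxazol-2-yl member, `[CH:7]#[C:5]Cc1ncco1`, has a ring with an oxygen and a nitrogen, and the methylene is tied to the ring carbon between those two atoms. All five groups stand on the C5 side of the alkyne, and C7 carries its hydrogen in every member.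

Before any number, here is how a forecaster reasoned from the structures alone. The forecaster reasoned that the ester group would leave the azide electron-poor, and that the barrier would depend mainly on how electron-rich and polarizable the alkyne was. It reasoned that the 3-furyl ring would push a little density toward the alkyne and would lean over the azide at the transition state. The forecaster expected that this member would have the lowest barrier. The forecaster thought that the oxazol-2-yl ring would give smaller help because its two heteroatoms should make it more electron-poor; that member should come next. The forecaster argued that all three fluorinated groups would make the alkyne a worse partner for the azide. It judged that the difluoromethyl group would pull least on C5 with its fluorines further out, and that it should come next in the climb. It reasoned that the trifluoromethoxy group would withdraw more strongly through its oxygen and should come after that. The forecaster expected that the fluoro member would have the highest barrier, with the strongest short-range pull on C5 and nothing polarizable to offer back.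

Now we can bring in the calculation. Unless something else is named, an energy here is an electronic energy at ωB97M-V/def2-TZVP on geometries from B3LYP-D3(BJ)/def2-SVP in the gas phase and a barrier is counted from the separated molecules.

Here are the barriers themselves. The blind forecast that the barriers would rise in the order the 3-furyl member, the oxazol-2-yl member, the difluoromethyl member, the trifluoromethoxy member and the fluoro member does not hold: in rising order of the barrier in electronic energy above the separated molecules at ωB97M-V/def2-TZVP//B3LYP-D3(BJ)/def2-SVP in the gas phase: the fluoro member, 19.0 kcal/mol, and the trifluoromethoxy member, 19.0 kcal/mol, about the same; the 3-furyl member, 20.1 kcal/mol, and the oxazol-2-yl member, 20.4 kcal/mol, and the difluoromethyl member, 20.8 kcal/mol, about the same. The five members span a range of 1.8 kcal/mol between the lowest and the highest value of the barrier in electronic energy above the separated molecules at ωB97M-V/def2-TZVP//B3LYP-D3(BJ)/def2-SVP in the gas phase in the series.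

What about the energy of the whole reaction, from the separate molecules to the ring? Start with a reaction energy for the fluoro member of -68.8 kcal/mol in electronic energy between the separate, relaxed molecules of the two sides at ωB97M-V/def2-TZVP//B3LYP-D3(BJ)/def2-SVP in the gas phase. Beside it we can set a reaction energy for the 3-furyl member of -68.5 kcal/mol in electronic energy between the separate, relaxed molecules of the two sides at ωB97M-V/def2-TZVP//B3LYP-D3(BJ)/def2-SVP in the gas phase. Then comes a reaction energy for the difluoromethyl member of -68.3 kcal/mol in electronic energy between the separate, relaxed molecules of the two sides at ωB97M-V/def2-TZVP//B3LYP-D3(BJ)/def2-SVP in the gas phase. After that we have a reaction energy for the trifluoromethoxy member of -69.1 kcal/mol in electronic energy between the separate, relaxed molecules of the two sides at ωB97M-V/def2-TZVP//B3LYP-D3(BJ)/def2-SVP in the gas phase. This round closes with a reaction energy for the oxazol-2-yl member of -69.5 kcal/mol in electronic energy between the separate, relaxed molecules of the two sides at ωB97M-V/def2-TZVP//B3LYP-D3(BJ)/def2-SVP in the gas phase. Write these beneath your barriers and read the two lists side by side.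

Next, go to the saddle point and look at the two distances N9-C7 and N4-C5. N9-C7 at the transition state of the fluoro member, 2.18 Å, and N4-C5, 2.19 Å, are about the same. N9-C7 at the transition state of the difluoromethyl member, 2.18 Å, and N4-C5, 2.19 Å, are about the same. Turning to the trifluoromethoxy member, N4-C5 at the transition state of the trifluoromethoxy member, 2.21 Å, is longer than N9-C7, 2.17 Å. Among the members with a ring, N9-C7 at the transition state of the 3-furyl member, 2.21 Å, is longer than N4-C5, 2.16 Å, and N9-C7 at the transition state of the oxazol-2-yl member, 2.20 Å, and N4-C5, 2.17 Å, are about the same.

Lengths are one measure, and bond orders are the other. The bond orders are of Wiberg's kind, in the IAO basis, at B3LYP-D3(BJ)/def2-SVP. The transition state is early in all five members. Member by member, the two forming bonds have made 23% of their change in bond order on average at the transition state of the fluoro member, and the two forming bonds have made 22% of their change in bond order on average at the transition state of the trifluoromethoxy member. Likewise, the two forming bonds have made 23% of their change in bond order on average at the transition state of the difluoromethyl member, and the two forming bonds have made 23% of their change in bond order on average at the transition state of the oxazol-2-yl member. The remaining case is this one: the two forming bonds have made 23% of their change in bond order on average at the transition state of the 3-furyl member.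

One question remains: how evenly do the two bonds change within a single member? The calculation finds a synchronicity of 0.99 at the transition state of the fluoro member, and N9-C7 and N4-C5 are about equally far along at the transition state of the fluoro member. Two of the other members give a synchronicity of 0.99 at the transition state of the difluoromethyl member and a synchronicity of 0.99 at the transition state of the trifluoromethoxy member. The members with a ring give a synchronicity of 0.96 at the transition state of the 3-furyl member and a synchronicity of 0.98 at the transition state of the oxazol-2-yl member. N4-C5 and N9-C7 are about equally far along at the transition state of the 3-furyl member.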